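As drawn, the azide `COC[N:8]=[N+:5]=[N-:6]` carries a methoxymethyl group on N8, the nitrogen at one end of its three-atom chain. N5 stands in the middle of that chain, and N6 at the other end bears no substituent. The alkyne `COC(=O)OC[C:4]#[CH:2]` is terminal: C2 bears a hydrogen, and C4 carries a methylene group. That methylene stands between C4 and an oxygen of the methyl carbonate group. C2-C4 is the triple bond of this partner.

Two pairings of the chain ends with the alkyne carbons are possible. The substituted carbon at terminal nitrogen path, `COC[N:8]=[N+:5]=[N-:6].COC(=O)OC[C:4]#[CH:2]>>COC[n:8]1[n:5][n:6][c:4](COC(=O)OC)[cH:2]1`, forms N8-C2 and N6-C4. The substituted carbon at substituted nitrogen path, `COC[N:8]=[N+:5]=[N-:6].COC(=O)OC[C:4]#[CH:2]>>COC[n:8]1[n:5][n:6][cH:2][c:4]1COC(=O)OC`, forms N8-C4 and N6-C2. Both paths end in a five-membered triazole ring, and the products differ in where the substituents stand. In `COC[n:8]1[cH:2][c:4](COC(=O)OC)[n:6][n:5]1` the methoxymethyl group and the carbonate-bearing methylene lie across the ring from each other, and in `COC[n:8]1[n:5][n:6][cH:2][c:4]1COC(=O)OC` they stand on the neighbouring ring atoms N8 and C4.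

The forecaster judged that neither partner would be strongly polarized, so that a small electronic preference and the approach of the two groups would decide the matter. It reasoned that N8 would be the nucleophilic end of the azide and that N6 would be the electrophilic one. It reasoned that C2 would be the better site for nucleophilic attack, since partial negative charge should sit better on the carbon with the substituent. The forecaster argued that this would pair N8 with C2 and N6 with C4. The forecaster reasoned that the two groups would have to approach each other on the rival path, whereas they would end up across the ring on this one. The forecaster expected that the substituted carbon at terminal nitrogen path would have the lower barrier.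

Here the level is ωB97M-V/def2-TZVP//B3LYP-D3(BJ)/def2-SVP in the gas phase, energies are told in electronic energy and a barrier is measured from the separated molecules, save where something else is named. Now the two barriers. The blind forecast that the substituted carbon at terminal nitrogen path would have the lower barrier does not hold: the barrier in electronic energy above the separated molecules at ωB97M-V/def2-TZVP//B3LYP-D3(BJ)/def2-SVP in the gas phase on the substituted carbon at substituted nitrogen path, 16.5 kcal/mol, and that on the substituted carbon at terminal nitrogen path, 16.9 kcal/mol, are about the same.

Each path can next be followed to its saddle point. Bond orders are Wiberg bond orders in the IAO basis, at B3LYP-D3(BJ)/def2-SVP. The optimised structure on the first path has N8-C2 at 2.14 Å and N6-C4 at 2.24 Å at the transition state of the substituted carbon at terminal nitrogen path. In that structure, N8-C2 has covered 24% of the way to its product bond order, and N6-C4 has covered 20% of the way to its product bond order. The rival pairing has N8-C4 at 2.20 Å and N6-C2 at 2.13 Å at the transition state of the substituted carbon at substituted nitrogen path. There, N8-C4 has covered 22% of the way to its product bond order, and N6-C2 has covered 24% of the way to its product bond order.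

Side by side, the barrier in electronic energy above the separated molecules at ωB97M-V/def2-TZVP//B3LYP-D3(BJ)/def2-SVP in the gas phase of the substituted carbon at terminal nitrogen path and that of the substituted carbon at substituted nitrogen path lie 0.4 kcal/mol apart, which counts as about the same. The substituted carbon at substituted nitrogen path and the substituted carbon at terminal nitrogen path lie too close to name a winner.

What remains is how the two structures are built. Taking the forming bonds within each one, N6-C4 at the transition state of the substituted carbon at terminal nitrogen path, 2.24 Å, is longer than N8-C2, 2.14 Å. At the transition state of the substituted carbon at terminal nitrogen path, N8-C2 and N6-C4 are about equally far along. The same two questions go to the rival structure. N6-C2 at the transition state of the substituted carbon at substituted nitrogen path, 2.13 Å, is shorter than N8-C4, 2.20 Å. N6-C2 and N8-C4 are about equally far along at the transition state of the substituted carbon at substituted nitrogen path. As for the place of the saddle point along the way, the transition state is early in both paths.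

The two products come next. The reaction energy in electronic energy between the separate, relaxed molecules of the two sides at ωB97M-V/def2-TZVP//B3LYP-D3(BJ)/def2-SVP in the gas phase on the substituted carbon at substituted nitrogen path, -78.4 kcal/mol, and that on the substituted carbon at terminal nitrogen path, -78.5 kcal/mol, are about the same.

The level that supplied the geometries offers a second pair of barriers. The barrier in electronic energy above the separated molecules at B3LYP-D3(BJ)/def2-SVP in the gas phase on the substituted carbon at substituted nitrogen path, 10.5 kcal/mol, and that on the substituted carbon at terminal nitrogen path, 11.2 kcal/mol, are about the same.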